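What changes in this molecule when it rearranges, and what does the calculation say of the step?

The bonds change in a ring of six reacting atoms, in this reaction: `C1CC1/[CH:3]=[CH:5]\[O:1][CH2:6][C:9]#[CH:7]>>C1CC1[C@@H:3]([CH:7]=[C:9]=[CH2:6])[CH:5]=[O:1]`.

The step drawn here, read from left to right, is a propargyl Claisen-type [3,3]-sigmatropic rearrangement to an allene.

The reactant is an ether. Its oxygen, O1, links a propargyl chain, which runs from the methylene carbon C6 through C9 to the terminal alkyne carbon C7, with an alkene whose double bond, C3-C5, is drawn cis. The product is a single molecule again, an aldehyde that also carries an allene. On the product side C3-C7 is a new bond, joining the alkene end to the alkyne end, and O1-C6 is gone. C5-O1 rises to a double bond and C3-C5 drops to a single bond. C5 is now the aldehyde carbon. C6-C9 rises to a double bond, and C9-C7, drawn triple, drops to a double bond. These two bonds make up the allene, with C6 as its methylene end. C3 bears a cyclopropyl group and one hydrogen, and in the product it is a stereocentre, drawn in one configuration.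

The class is one in which one molecule becomes another; the two reaction energies told here are taken between the reactant and the product, each at its lowest located minimum, as the product side's energy less the reactant side's; the level is B3LYP-D3(BJ)/def2-SVP in the gas phase, for geometries and harmonic frequencies too.

For this step the calculation gives a reaction energy of -23.4 kcal/mol in electronic energy and of -24.1 kcal/mol with zero-point energy: its correction is -0.7 kcal/mol.

Zero-point energy is what vibrations hold even at absolute zero; as many molecules leave as entered, and what changes is how stiff the vibrations are.

Leaving the class aside and counting all 14,077 computed steps in which one molecule becomes another, none larger than 26 non-hydrogen atoms, around a median of 0.0 kcal/mol, four in five of the corrections lie from -0.9 kcal/mol to +1.8 kcal/mol; without a class to go by, the estimate is the electronic reaction energy itself, give or take 1.8 kcal/mol.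

Among 197 counted steps of this class the median correction is -0.9 kcal/mol; -1.2 kcal/mol to -0.3 kcal/mol holds four in five; this step's own correction lies inside that range.

Knowing the class sharpens the estimate: take 0.9 kcal/mol off the electronic reaction energy of a further step to reach the one with zero-point energy, margin 0.6 kcal/mol (how far that range reaches from its median); it is the correction's spread that the margin measures: how accurate the reaction energy is at this level is another matter.

Here the rule by the count of molecules leaves -23.4 kcal/mol as it stands, and the calculation gives -24.1 kcal/mol: a gap of 0.7 kcal/mol, inside that rule's margin of 1.8 kcal/mol.

With the class known, -23.4 kcal/mol less 0.9 kcal/mol comes to -24.3 kcal/mol, which leaves 0.2 kcal/mol to the computed -24.1 kcal/mol, inside the class's margin of 0.6 kcal/mol; the nearer estimate is the class's.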